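`Cc1c(C)[cH:5][c:1]2c(nc(O)[n:4][c:8]2-[c:6]2[cH:7]ccc[c:9]2[F:2])c1C#N`

We begin with the rings. A benzene ring is fused to a pyrimidine ring, and together they make a quinazoline, while a fluorophenyl ring hangs from the pyrimidine half by a single bond from C8 to C6. The benzene half carries a pair of methyl groups and a cyano group, and the pyrimidine half carries a hydroxyl group on the carbon between its nitrogens. Here it is on the board: `Cc1c(C)[cH:5][c:1]2c(nc(O)[n:4][c:8]2-[c:6]2[cH:7]ccc[c:9]2[F:2])c1C#N`

No bond forms or breaks here, and we draw the start and the end alike. All the action belongs to C8-C6. The motion is a turn about the single bond between two aromatic rings, through the point where they lie in one plane. The methyl, cyano and hydroxyl groups sit away from that bond, and we set them aside as spectators. Next to the axis, C9 bears a fluorine, C7 bears a hydrogen, C1 belongs to a fused ring and N4 is bare. We call the hydrogen on C7 H7, and we call the hydrogen on the benzene carbon beside C1 H5.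

The drawing leaves several things open, and we write them up as questions. Which way round do the rings pass each other? How far do the ring planes turn? How tight do the rim contacts get on each side? Does the angle at C8 open up, and does the axis itself stretch? How tall is the climb, and do we finish level with where we began?

We take the geometry first. The angle between the two ring planes is about 60° in the starting form, 4° at the top of the barrier and about 60° in the final form. At the top of the barrier C1 faces C7 and N4 faces C9. A second flat form, C1 beside C9, was left out. At the top of the barrier the torsion C1-C8-C6-C9 comes to 175°.

Now we look at the rim of the turning rings. H5···H7 at 1.61 Å is the closest contact on its side at the top of the barrier. At the top of the barrier N4···F2 is down to 2.50 Å.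

Next we look at the frame that holds the rings. At the top of the barrier the angle C1-C8-C6 comes to 128°; it is 121° in the starting form and 121° in the final form. In the starting form C8-C6 is 1.49 Å, at the top of the barrier 1.50 Å, in the final form 1.49 Å.

That leaves the energies. Energies are electronic, for the gas phase, and a barrier counts from the starting minimum. In place of DFT stands OrbMol v2, a neural network potential whose teacher was ωB97M-V/def2-TZVPD; only one starting conformer was followed. This turn asks of us a climb of 12.6 kcal/mol to the saddle point. Start and end differ by 0.0 kcal/mol and count as level.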